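The ring where the bonds change: at the saddle point of `C[CH:8](N)[NH:3][CH:5](C)C>>C[C-:8](N)[NH+:3]=[C:5](C)C.[H][H]`, the reacting atoms H5, C5, N3, C8 and H8 form a ring of five. Notes on the drawing. In the reactant, N3 joins two carbons. C8 carries a methyl group, an amino group and H8, and C5 carries two methyl groups and H5. So the two hydrogens start out on different carbons, each of them bonded to N3.

On the product side, C8-H8 breaks, C5-H5 breaks, and the new bond H5-H8 forms, which gives the hydrogen molecule `[H][H]`. C5-N3 rises to a double bond. What remains is `C[C:5](C)=[NH+:3][C-:8](C)N`, with a positive formal charge on N3 and a negative one on C8, which keeps its methyl and amino groups.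

The saddle point and the minima on both sides were optimised at B3LYP-D3(BJ)/def2-SVP, and every other level below is a single point on those structures. Open questions for this step: how high is the saddle point above the reactant-side minimum, how far apart are the two ends of the path, and what number does each level give for them?

Convention for these notes: the level is B3LYP-D3(BJ)/def2-SVP in the gas phase and the energies are given in electronic energy, unless something else is named; a barrier is counted from the minimum at the reactant end of the path. The calculation gives a barrier of 65.9 kcal/mol in electronic energy above the minimum at the reactant end of the path at B3LYP-D3(BJ)/def2-SVP in the gas phase. Between the ends of the path stands a reaction energy of 57.3 kcal/mol in electronic energy between the minima at the two ends of the path at B3LYP-D3(BJ)/def2-SVP in the gas phase.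

Now the single points, taking the dispersion term away before changing anything else. Next level: B3LYP/def2-SVP. The saddle point comes out with a barrier of 68.1 kcal/mol in electronic energy above the minimum at the reactant end of the path at B3LYP/def2-SVP//B3LYP-D3(BJ)/def2-SVP in the gas phase. The two ends of the path come with a reaction energy of 57.1 kcal/mol in electronic energy between the minima at the two ends of the path at B3LYP/def2-SVP//B3LYP-D3(BJ)/def2-SVP in the gas phase. At B3LYP-D3(BJ)/def2-SVP, in electronic energy, the D3(BJ) dispersion term lowers the barrier, counted from the minimum at the reactant end of the path, by 2.2 kcal/mol.

Last comes a level with another name for both the method and the basis set. Here the saddle point comes with a barrier of 76.6 kcal/mol in electronic energy above the minimum at the reactant end of the path at M06-2X/def2-TZVP//B3LYP-D3(BJ)/def2-SVP in the gas phase. For the ends of the path, the single points yield a reaction energy of 65.3 kcal/mol in electronic energy between the minima at the two ends of the path at M06-2X/def2-TZVP//B3LYP-D3(BJ)/def2-SVP in the gas phase. Set against B3LYP-D3(BJ)/def2-SVP, M06-2X/def2-TZVP//B3LYP-D3(BJ)/def2-SVP raises the barrier, counted from the minimum at the reactant end of the path, by 10.7 kcal/mol, both in electronic energy in the gas phase.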